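Student: How high is the barrier for losing methane from `CCN(O)C(C)=O`, and what does the transition state look like?

Let us begin with what a forecaster could see and what stayed hidden. Visible were the structures and the bonds that change. In `CC(=O)[N:8](O)[CH2:6][CH3:9]` the carbon C6 carries the nitrogen N8, the hydrogen H6 and the methyl carbon C9. On the product side stand `[H]/[C-:6]=[N+:8](\O)C(C)=O` and methane. So C6-H6 breaks, C6-C9 breaks, and C9-H6 forms, and the three reacting atoms make a ring of three atoms at the transition state. Hidden was every number of the calculation: all energies, all lengths, all bond orders.

From that starting point the forecaster reasoned that C6 gives up its methyl group and its hydrogen in a single motion. It reasoned that the lone pair on N8 would fill the gap left on C6. The acetyl group and the hydroxyl oxygen were thought to compete for that lone pair, so the help to C6 was expected to be limited. The forecaster argued that two strong bonds to C6 would have to be given up while the new bond to hydrogen is made within a tight arrangement of three centres. It reasoned that the hydrogen would have to chase a carbon that is itself moving away. The barrier was therefore expected to be very high. The forecaster judged the products to lie high above the reactant, and it expected the transition state to be pushed toward the product side for that reason. The carbon-carbon bond should then already be stretched beyond a normal single bond, and the new bond from hydrogen to the methyl carbon should be closer to its final length than to a non-bonded distance.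

Now to the calculation, starting with the geometry. For the departing methyl group the calculation gives C6-C9 at 1.53 Å at the reactant end of the path and then C6-C9 at 2.22 Å at the transition state. On this distance, the forecast of 2.15 Å for C6-C9 was 0.07 Å too short, which counts as a hit. For the bond that completes methane the calculation gives C9-H6 at 1.36 Å, on the way to C9-H6 at 1.10 Å at the product end of the path. On this distance, the blind forecast of 1.45 Å for C9-H6 at the transition state was 0.09 Å too long, which counts as a hit. The bond that hands the hydrogen over can be set beside it: C6-H6 at the transition state, 1.23 Å, is shorter than C9-H6, 1.36 Å.

How far have the bonds come at that point? A word on the measure: bond orders are Wiberg bond orders in the IAO basis and charges are IAO charges, at B3LYP-D3(BJ)/def2-SVP. According to the calculation, C9-H6 has made 38% of its change in bond order at the transition state, and C6-H6 has made 39% of its change in bond order. For the carbon-carbon bond, C6-C9 has made 49% of its change in bond order. Over the set, the three forming and breaking bonds have made 42% of their change in bond order on average. The calculation also gives a bond order of 1.29 for C6-N8 and a synchronicity of 0.92 at the transition state. On the position of the saddle point, the blind forecast that the transition state would be late does not hold: the transition state is central.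

That leaves your question about the height. As a convention, energies are given in electronic energy at ωB97M-V/def2-TZVP//B3LYP-D3(BJ)/def2-SVP in the gas phase, unless something else is named, and a barrier is counted from the minimum at the reactant end of the path. The calculation gives a 63.1 kcal/mol reaction energy in electronic energy between the minima at the two ends of the path at ωB97M-V/def2-TZVP//B3LYP-D3(BJ)/def2-SVP in the gas phase. For the climb itself the calculation gives an 87.1 kcal/mol barrier in electronic energy above the minimum at the reactant end of the path at ωB97M-V/def2-TZVP//B3LYP-D3(BJ)/def2-SVP in the gas phase. On the barrier, the blind forecast of 80.0 kcal/mol for the barrier in electronic energy above the minimum at the reactant end of the path at ωB97M-V/def2-TZVP//B3LYP-D3(BJ)/def2-SVP in the gas phase was 7.1 kcal/mol too low.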